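Let us put the two partners on the board: `c1(-c2nnnn2CNc2c(non2)[C@@](OC)([NH+:10]2CCCC2)[O-:1])ccc(cc1)F.c1cc[nH:7][c:4](=[O:5])c1>>c1(F)ccc(-c2n(CNc3nonc3[C@]([OH:1])([N:10]3CCCC3)OC)nnn2)cc1.[c:4]1(cccc[n:7]1)[OH:5]`.

The forecaster thought of the pyridone as a shuttle with two working ends. In the gas phase the charge-separated substrate should be a very high-energy species. The forecaster reasoned that only the contacts to the pyridone at both charged ends would keep it in being. Losing that charge separation should give a strong driving force. The forecaster concluded that the transition state should be early and lie close to the reactants. O1 should remain by far the strongest base present, and the ammonium hydrogen should be quite acidic.

The forecaster reasoned that the two transfers should be concerted but asynchronous. The forecaster pictured O1 pulling on H7 first because the N7-H7 contact should be the most polarised one. The negative charge developing on the pyridone should then make O5 more basic, and that should draw H10 off N10. The forecaster reasoned that the short contacts would ask for little motion of the heavy atoms. Such a small motion should keep the electronic barrier down. The forecaster argued that zero-point and thermal corrections would bring the free energy barrier down further because the stiff bonds to hydrogen should soften at the saddle point. At the saddle point H7 should be a good part of the distance across, with N7-H7 clearly stretched. H10 should be less far on, nearer N10 or central between its partners, with the forming H10-O5 bond correspondingly long.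

The drawing shows a proton relay through 2-pyridone that turns a zwitterionic tetrahedral adduct into the neutral form.

The source of structures and energies is OrbMol v2 (a neural network potential). The measure is gas-phase free energy (1 atm, 298 K, Grimme's treatment of low modes), from the minimum on the reactant side; in that minimum the molecules form a single complex.

The calculation shows a barrier that comes to 2.5 kcal/mol. The blind guess of 3.0 kcal/mol for the barrier was 0.5 kcal/mol too high. For the whole step we have a -2.2 kcal/mol reaction energy between the minima at either end, the products staying together as one complex. Only one starting conformer and arrangement of the partners was followed.

Now we look at the four bonds to hydrogen. In the reactants we find an N7-H7 length of 1.05 Å at the path's start and N10-H10 measuring 1.05 Å at the start of the path. In the products the new bonds show O1-H7 of length 1.00 Å at the end of the path and H10-O5 measuring 1.00 Å at the end of the path.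

How far has each bond changed at the saddle point? The bond orders are of Wiberg's kind, from GFN2-xTB. On the substrate side the transition state has an O1-H7 bond order of 0.46 at the saddle point and an N10-H10 bond order of 0.51. On the pyridone side we read an N7-H7 bond order of 0.41 and an H10-O5 bond order of 0.37, beside an O5-C4 bond order of 1.31.

For the two bonds that break, N7-H7 at the saddle, 1.29 Å, is longer than N10-H10, 1.22 Å. The blind forecast of 1.32 Å for N7-H7 at the transition state proved 0.03 Å too long.

For the two bonds that form, H10-O5 in the transition state, 1.28 Å, is longer than O1-H7, 1.19 Å. The blind forecast of 1.40 Å for H10-O5 at the transition state came out 0.12 Å too long. The potential imitates ωB97M-V in def2-TZVPD. The energy of the saddle point was lowered by three tenths of a kcal/mol, a correction fitted to DFT on like steps. The drawing leaves out a hydrogen bond from a hydrogen on nitrogen of the substrate to O1, present at the start.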